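Let us read the groups around the reacting atoms in `n1n(C2CCN(C)CC2)cc(c1)-c1nc(c(N)nc1)-c1n(c2ccccc2n1)-c1ccc(OC)c(N(C[CH:5]=[CH2:2])C(=O)C=C)[c:4]1>>c1(c(ncc(-c2cn(nc2)C2CCN(C)CC2)n1)N)-c1n(-c2ccc(OC)c3[c:4]2[C@H:5](CN3C(=O)C=C)[CH2:2])c2ccccc2n1`. C4 is a carbon of the benzene ring, and in the reactant it carries the radical. One ring neighbour of C4 bears the amide nitrogen; the other bears a nitrogen of the fused bicyclic heterocycle. The carbon holding the amide nitrogen has the methoxy-bearing carbon as its other ring neighbour. That amide nitrogen also carries the acryloyl group and the allyl group. In the allyl group a methylene links the nitrogen to C5, and C5 is doubly bonded to C2, the terminal methylene. What happens here is a closure of a five-membered ring by an aryl radical at an allyl group.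

What has to change? C5-C4 is the new bond. C2-C5 drops to a single bond, and the product is drawn with the unpaired electron on C2. So two questions are open on the board: how close are C4 and C5 at the transition state, and how far has the double bond stretched there?

In the reactant we have C2-C5 of length 1.32 Å at the reactant end. Turning to the transition state, we find a C5-C4 separation of 2.36 Å at the transition state, alongside C2-C5 measuring 1.34 Å at the transition state. In the product we see C5-C4 measuring 1.53 Å at the path's product end, beside C2-C5 measuring 1.48 Å at the end of the path.

Now to the energies: barriers count from the minimum on the reactant side, in gas-phase electronic energy. A neural network potential named OrbMol v2 supplied both energies and geometries. How high is the climb to that transition state? The calculation yields a 1.2 kcal/mol barrier. And where does the step finish? It comes out with a -34.9 kcal/mol reaction energy, between the path's two minima. One starting conformer stands behind the barrier. The potential imitates ωB97M-V/def2-TZVPD.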